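Bonds to make and break in `O=C(C(F)(F)F)[C:13]1=[CH:3][CH2:10][CH2:1][CH:12]=[CH:8]1.N#C/[CH:4]=[CH:9]/C#N>>O=C(C(F)(F)F)[c:13]1[cH:3][cH:10][cH:1][cH:12][cH:8]1.N#C[CH2:4][CH2:9]C#N`: H10-C4 and H1-C9 form, H10-C10 and C1-H1 break. So two hydrogens leave the ring and two arrive on the alkene, all in the same step.

Keeping the atoms straight, for later. The ring of the left-hand molecule has six carbons, and going round it gives C13, C3, C10, C1, C12, C8, and back to C13. Its two double bonds are C13-C3 and C12-C8. C8 is joined directly to C13. C10 and C1 are neighbouring methylene carbons, with two hydrogens each. H10 is one of the pair on C10, H1 one of the pair on C1. A trifluoroacetyl group hangs on C13, and none of its bonds changes.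

The right-hand molecule is the trans alkene with a cyano group on C4 and another on C9. Both cyano groups come through untouched.

Now the pairing. H10 goes from C10 to C4, H1 from C1 to C9. C10 and C1 are bonded to each other, C4 and C9 are bonded to each other, and the two hydrogens cross between these pairs. No carbon-carbon bond forms between the two molecules, and no ring opens or closes. The only new bonds are the two to hydrogen.

On the alkene side, C4-C9 drops to a single bond, and C4 and C9 end as methylene carbons, giving `N#CCCC#N`. On the ring side, C10 and C1 keep one hydrogen each, and the six carbons end as a benzene ring still bearing the trifluoroacetyl group, `O=C(c1ccccc1)C(F)(F)F`.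

So how high is the barrier for this one transfer step?

Each number in a solvent rests on single points at the gas-phase geometries, in electronic energy at B3LYP-D3(BJ)/def2-SVP, and is set against the gas phase; the barrier is counted from the complex of the two partners; up to 0.5 kcal/mol counts as about the same. For the double hydrogen transfer, the calculation finds a barrier of 30.0 kcal/mol in the gas phase. With the conductor-like model, acetonitrile lowers the barrier by 3.8 kcal/mol; toluene lowers it by 2.0 kcal/mol. With SMD, acetonitrile lowers the barrier by 4.0 kcal/mol; toluene lowers it by 1.8 kcal/mol. For each solvent the two continuum models, the conductor-like one and SMD, give barriers within 0.5 kcal/mol of each other. The charges are IAO charges. The named atoms are the six ring carbons C13, C3, C10, C1, C12 and C8, the alkene carbons C4 and C9, and the hydrogens H10 and H1: at them H10-C10 and C1-H1 break, H10-C4 and H1-C9 form, C4-C9 drops to a single bond, and the ring bonds C10-C1, C10-C3 and C1-C12 gain double-bond character while C12-C8 and C13-C3 go down in bond order. The named atoms bear about as much charge, whatever its sign, at the transition state as at the reactant end of the path. Of every 100 steps computed alike whose named atoms bear about as much charge, signs aside, at the transition state, acetonitrile in the conductor-like model lowers the barrier in 46, leaves it about the same in 36 and raises it in 18: this step is one of the 46 with the lower barrier; in SMD acetonitrile lowers this step's barrier. On the same geometries the more reliable ωB97M-V/def2-TZVP gives this step a gas-phase barrier of 38.0 kcal/mol.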